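The forecaster had the drawn structures and the bonds that change in front of it, and it had no number of the calculation. The step as drawn is `O=c1o[c:2](-c2ccccc2)[cH:5][cH:3][cH:1]1.C[C:7]#[CH:6]>>C[C:7]1=[CH:6][C@H:1]2C(=O)O[C@:2]1(c1ccccc1)[CH:5]=[CH:3]2`.

As drawn, from left to right, this step is a Diels-Alder reaction of a 2-pyrone with an alkyne.

Partner A is `O=c1[cH:1][cH:3][cH:5][c:2](-c2ccccc2)o1`, which bears C1, C2, C3 and C5, and partner B is `[CH:6]#[C:7]C`, which bears C6 and C7. The ring of partner A has six atoms, five carbons and one oxygen. C2 carries the phenyl group and is bonded to the ring oxygen, while C1 is bonded to the carbonyl carbon. The ring carbons C2, C5, C3 and C1 stand in one chain. In partner B, C7 carries the methyl group and C6 carries a hydrogen. Two bonds form, C1-C6 and C2-C7, and the ring oxygen and the carbonyl carbon end up as a lactone bridge in the product.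

How high should the barrier be? The forecaster reasoned that the cost would come from lost conjugation in the diene part and from bending the linear alkyne. It expected no strong match between the partners to lower the barrier. The forecaster thought that two molecules becoming one would add an entropic penalty on top of the electronic barrier.

How long should the two new bonds be at the transition state? The forecaster reasoned that C2 and C7 would be the two substituted centres. It expected C2-C7 to be noticeably longer than C1-C6, which would join the two unsubstituted atoms.

Where on the path should the transition state lie? The forecaster expected an ordinary, central point. Both new bonds should be partly made there, and the alkyne should be bent but still distant from its product geometry.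

How many stages does the path have? The path runs in one stage.

Now the height of the climb. Unless something else is named, an energy here is a free energy (low modes after Grimme, 1 atm) at B3LYP-D3(BJ)/def2-TZVP on geometries from B3LYP-D3(BJ)/def2-SVP in the gas phase, and a barrier is counted from the separated molecules. The climb starts from a barrier in electronic energy above the separated molecules at B3LYP-D3(BJ)/def2-SVP in the gas phase that comes to 20.2 kcal/mol. With the saddle point and the minima on both sides kept as optimised at B3LYP-D3(BJ)/def2-SVP, the barrier in free energy (low modes after Grimme, 1 atm) above the separated molecules in the gas phase comes to 33.9 kcal/mol at B3LYP-D3(BJ)/def2-SVP, 36.5 kcal/mol at M06-2X/6-311+G(d,p), 31.1 kcal/mol at PBE0-D3(BJ)/def2-SVP, 34.0 kcal/mol at PBE0-D3(BJ)/def2-TZVP and 37.5 kcal/mol at B3LYP-D3(BJ)/def2-TZVP. The blind forecast of 37.0 kcal/mol for the barrier in free energy (low modes after Grimme, 1 atm) above the separated molecules at B3LYP-D3(BJ)/def2-TZVP//B3LYP-D3(BJ)/def2-SVP in the gas phase was 0.5 kcal/mol too low, which counts as a hit.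

What does each partner pay to reach the geometry of the saddle point? The electronic distortion energy of partner B at B3LYP-D3(BJ)/def2-SVP in the gas phase, 15.7 kcal/mol, is smaller than that of partner A, 19.7 kcal/mol. Set against both stands an electronic interaction energy of -15.1 kcal/mol between the two distorted partners at the transition state at B3LYP-D3(BJ)/def2-SVP in the gas phase.

And how does the step end in energy? The calculation has a reaction energy of -6.9 kcal/mol in free energy (low modes after Grimme, 1 atm) between the separate, relaxed molecules of the two sides at B3LYP-D3(BJ)/def2-TZVP//B3LYP-D3(BJ)/def2-SVP in the gas phase.

Next, the two new bonds at the saddle point. The optimised structure has C1-C6 at 2.08 Å at the transition state. The forecast of 2.18 Å for C1-C6 was 0.10 Å too long, which counts as a hit. The same structure has C2-C7 at 2.38 Å. The forecast of 2.46 Å for C2-C7 was 0.08 Å too long, which counts as a hit. The finished bonds come to C1-C6 at 1.52 Å at the product end of the path and C2-C7 at 1.55 Å.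

What remains is the place of the transition state on the path. The charges are IAO charges and the bond orders are of Wiberg's kind, in the IAO basis, at B3LYP-D3(BJ)/def2-SVP. The new bonds show a C1-C6 bond order of 0.41 at the transition state and a C2-C7 bond order of 0.28. Inside the old ring the calculation has a C3-C5 bond order of 1.49, a C1-C3 bond order of 1.33 and a C5-C2 bond order of 1.34. The old triple bond of partner B comes with a C6-C7 bond order of 2.41. In terms of progress, C1-C6 stands at 42% of its change in bond order, and C2-C7 stands at 29% of its change in bond order. The step runs with a synchronicity of 0.83 at the transition state. The two forming bonds have made 35% of their change in bond order on average at the transition state. The blind forecast that the transition state would be central does not hold: the transition state is early. With the geometries unchanged, a better level, ωB97M-V/def2-TZVP, gives this step a reaction energy of -17.6 kcal/mol in free energy.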